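Two bonds have to form in `C[Si](C)(C)[CH:5]=[N+:6]=[N-:9].C/[CH:1]=[CH:4]\C=O>>C[Si](C)(C)[C@@H:5]1[N:6]=[N:9][C@H:4](C=O)[C@@H:1]1C`: C5-C1 and N9-C4. C1-C4 drops to a single bond, and C5-N6 drops to a single bond. As drawn, from left to right, this step is a 1,3-dipolar cycloaddition of a diazo compound to an alkene. In the diazo reactant, C5 carries a hydrogen and the trimethylsilyl group and is joined to N6, which bears the formal positive charge, while the terminal N9 bears the formal negative charge. In the alkene, C1 carries the methyl group and C4 the aldehyde group, and these two substituents stand cis on the double bond as drawn. The drawing fixes the pairing: C5 joins the methyl-bearing C1, and N9 joins the aldehyde-bearing C4. The diazo reactant supplies three ring atoms and the alkene two, so a five-membered ring closes, running C5, N6, N9, C4, C1. The product as drawn carries no formal charges and has a double bond between N6 and N9.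

For the path itself, unless the sentence names something else, read every energy as electronic energy at B3LYP-D3(BJ)/def2-SVP in the gas phase and every barrier as measured from the complex of the two partners. Throughout, the bond orders are of Wiberg's kind, in the IAO basis. Where on the path does the transition state lie? The transition state is reached at 41% of the stretch of the path in which the bonds change. How far have the two forming bonds changed there? At the transition state the two forming bonds stand, on average, at 37% of their change in bond order; under 40% counts as early and over 60% as late, so it is early; the per cent of the stretch measures something else, the place on the way. The pairs to look at are C5 with C1 and N9 with C4: the point at 41% of the stretch of the path in which the bonds change has an electronic energy at B3LYP-D3(BJ)/def2-SVP in the gas phase of 18.4 kcal/mol above the complex of the two partners, with 2.08 Å for C5-C1 (bond order 0.48), 2.40 Å for N9-C4 (0.24). How high is the barrier? The calculation gives an 18.4 kcal/mol barrier at B3LYP-D3(BJ)/def2-SVP in the gas phase, in electronic energy, above the complex of the two partners. Beside it stands a 21.0 kcal/mol barrier at ωB97M-V/def2-TZVP//B3LYP-D3(BJ)/def2-SVP in the gas phase, in electronic energy, above the complex of the two partners. The saddle point is s-cis: the oxygen of the carbonyl group on C4 stands on the same side of its bond to C4 as the double bond C1-C4.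

Which of the two new bonds has come further at the transition state? C5-C1 is further along than N9-C4 at the transition state. Do the two bonds change together or one after the other? Along the path N9-C4 lags behind C5-C1. At which points of the stretch does each bond reach the middle of its change? C5-C1 is half changed at 42% of the stretch of the path in which the bonds change, and N9-C4 is half changed at 65% of that stretch. The path has a single stage.

Then C5-C1 and N9-C4 are the bonds to look at: the point at 97% of the stretch of the path in which the bonds change has an electronic energy at B3LYP-D3(BJ)/def2-SVP in the gas phase of 6.9 kcal/mol below the complex of the two partners, with 1.58 Å for C5-C1 (bond order 0.96), 1.64 Å for N9-C4 (0.86). At 97% of that stretch the path is not yet at its end: the energy there lies 5.3 kcal/mol above the minimum at the product end of the path. The step as a whole carries a reaction energy of -12.2 kcal/mol at B3LYP-D3(BJ)/def2-SVP in the gas phase, in electronic energy, between the minima at the two ends of the path. On the same geometries the more reliable ωB97M-V/def2-TZVP gives this step a reaction energy of -20.3 kcal/mol.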